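Let us read the two molecules as they are drawn before we ask for any energy. The first is `CS[c:4]1o[cH:5][cH:9][cH:8]1`, a five-membered ring with one oxygen. C4 carries the methylsulfanyl group and is bonded to the ring oxygen; C5, on the other side of that oxygen, carries only hydrogen. C8 and C9 close the carbon chain between them. The second molecule is `C/[CH:7]=[CH:6]\C#N`: C6 bears the cyano group, C7 bears a methyl group, and a double bond joins C6 and C7.

The product is `CS[C@:4]12O[C@H:5]([CH:9]=[CH:8]1)[C@H:6](C#N)[C@@H:7]2C`. We see two new bonds: C4-C7 forms and C5-C6 forms. So the carbon with the sulfur group is joined to the carbon with the methyl group, and the unsubstituted C5 is joined to the carbon with the cyano group. Within the old ring, C4-C8 drops to a single bond, C9-C5 drops to a single bond, and C8-C9 rises to a double bond. In the alkene, C7-C6 drops to a single bond. The oxygen stays bonded to C4 and C5 and becomes a bridge in the bicyclic product.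

At the saddle point the reacting atoms form a ring of six atoms, and the arrangement is endo. The saddle point and the minima on both sides were optimised at B3LYP-D3(BJ)/def2-SVP; each further level is a single point on those structures.

What do we want to know? How high is the climb at the geometry's own level? What do the other two levels give for that climb? What do they give for the reaction energy?

We fix our convention: unless something else is named, an energy here is an electronic energy at B3LYP-D3(BJ)/def2-SVP in the gas phase, and a barrier is counted from the separated molecules.

For the climb, with the saddle point and the minima on both sides kept as optimised at B3LYP-D3(BJ)/def2-SVP, the barrier in electronic energy above the separated molecules in the gas phase comes to 17.4 kcal/mol at B3LYP-D3(BJ)/def2-SVP, 17.7 kcal/mol at M06-2X/6-31G(d) and 17.4 kcal/mol at PBE0-D3(BJ)/def2-TZVP.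

Now the reaction energies. At the geometry's own level we have a -8.4 kcal/mol reaction energy in electronic energy between the separate, relaxed molecules of the two sides at B3LYP-D3(BJ)/def2-SVP in the gas phase. Next on the board stands a -14.9 kcal/mol reaction energy in electronic energy between the separate, relaxed molecules of the two sides at M06-2X/6-31G(d)//B3LYP-D3(BJ)/def2-SVP in the gas phase. The third entry is a -12.9 kcal/mol reaction energy in electronic energy between the separate, relaxed molecules of the two sides at PBE0-D3(BJ)/def2-TZVP//B3LYP-D3(BJ)/def2-SVP in the gas phase.

Now we set each barrier against that of the geometry's own level. We write down that in electronic energy in the gas phase, the change from B3LYP-D3(BJ)/def2-SVP to M06-2X/6-31G(d)//B3LYP-D3(BJ)/def2-SVP moves the barrier, counted from the separated molecules, by 0.3 kcal/mol, which counts as about the same. For the remaining level, in electronic energy in the gas phase, the change from B3LYP-D3(BJ)/def2-SVP to PBE0-D3(BJ)/def2-TZVP//B3LYP-D3(BJ)/def2-SVP moves the barrier, counted from the separated molecules, by 0.0 kcal/mol, which counts as about the same.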